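We put the step on the board and read the substituents straight off it: `C[N:3]=[N+:5]=[N-:7].C1CC[C:1](=[CH2:6])C1>>C[N:3]1[N:5]=[N:7][C:1]2(CCCC2)[CH2:6]1`.

N3 carries a methyl group, and N5 and N7 carry no substituent at all. On the alkene side, C6 is a methylene end with two hydrogens, whereas C1 is a member of a five-membered carbon ring, with two ring carbons bonded to it. The labels pair N3 with C6 and N7 with C1, so N3-C6 and N7-C1 are the two bonds that form. C6-C1 drops to a single bond, and N3-N5 drops to a single bond as well. In the product, C1 belongs to two rings, the new one with the three nitrogens and the old carbon ring.

As drawn, from left to right, this step is a 1,3-dipolar cycloaddition of an azide to an alkene.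

We have one saddle point for this step, and at that saddle point the reacting atoms form a ring of five atoms. It was optimised at B3LYP-D3(BJ)/def2-SVP, as were the minima on both sides. The levels ωB97X-D/def2-SVP and ωB97X-D/6-311+G(d,p) are single points on those structures. So what does each level do to the barrier, and how high is that barrier at each of them? And what is the reaction energy at each?

We settle the convention now: what follows is electronic energy at B3LYP-D3(BJ)/def2-SVP in the gas phase wherever nothing else is named, with each barrier counted from the separated molecules.

We begin with the shifts, and we take the same basis set with the other functional: with B3LYP-D3(BJ)/def2-SVP as the reference, ωB97X-D/def2-SVP//B3LYP-D3(BJ)/def2-SVP gives a barrier, counted from the separated molecules, that is 4.3 kcal/mol higher, in electronic energy in the gas phase. Now the basis set changes as well: with B3LYP-D3(BJ)/def2-SVP as the reference, ωB97X-D/6-311+G(d,p)//B3LYP-D3(BJ)/def2-SVP gives a barrier, counted from the separated molecules, that is 5.6 kcal/mol higher, in electronic energy in the gas phase.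

Now the barriers themselves, in the same order. For the level of the geometry, the calculation finds a 15.2 kcal/mol barrier at B3LYP-D3(BJ)/def2-SVP in the gas phase, in electronic energy, above the separated molecules. The first single point on those structures gives a 19.5 kcal/mol barrier at ωB97X-D/def2-SVP//B3LYP-D3(BJ)/def2-SVP in the gas phase, in electronic energy, above the separated molecules. The second gives a 20.8 kcal/mol barrier at ωB97X-D/6-311+G(d,p)//B3LYP-D3(BJ)/def2-SVP in the gas phase, in electronic energy, above the separated molecules.

Last, we look at the two ends of the arrow, the separate reactants on the left and the bicyclic product on the right. Our starting level has a reaction energy of -29.6 kcal/mol at B3LYP-D3(BJ)/def2-SVP in the gas phase, in electronic energy, between the separate, relaxed molecules of the two sides. The first single point has a reaction energy of -36.2 kcal/mol at ωB97X-D/def2-SVP//B3LYP-D3(BJ)/def2-SVP in the gas phase, in electronic energy, between the separate, relaxed molecules of the two sides. The second has a reaction energy of -33.3 kcal/mol at ωB97X-D/6-311+G(d,p)//B3LYP-D3(BJ)/def2-SVP in the gas phase, in electronic energy, between the separate, relaxed molecules of the two sides.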